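`COc1ccc([N+:9]([BH3-:3])=[CH2:7])cc1>>COc1ccc([N:9]([BH2:3])[CH3:7])cc1`

`Fc1cccc([N+:9]([BH3-:3])=[CH2:7])c1>>Fc1cccc([N:9]([BH2:3])[CH3:7])c1`

The two reactions shown share their class: either one, taken from left to right as drawn, is a hydride shift from boron to carbon in the Lewis adduct of a borane and an imine.

In the 4-methoxyphenyl member and the 3-fluorophenyl member alike, the left-hand side is one molecule in which N9 is bonded to B3 and, through a double bond, to C7, a methylene end. B3 holds three hydrogens, H3 among them; N9 bears a positive formal charge and B3 a negative one. The right-hand side is again one molecule: C7 is a methyl group that includes H3, B3 holds two hydrogens, and neither N9 nor B3 bears a formal charge. The new bond on the right-hand side is H3-C7, which forms. B3-H3 breaks, and C7-N9 drops to a single bond. The one group that differs between the members is the aryl ring on N9. On each side of both reactions a ring carbon is bonded directly to N9, which places the changed group on an atom whose bonds change, one bond from C7 and one from B3. Within that ring, the methoxy group of the 4-methoxyphenyl member stands para to the carbon bonded to N9, and the fluorine of the 3-fluorophenyl member stands meta to it. The ring holds none of the bonds named here.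

For both members the reaction energy is taken between the reactant and the product, each at its lowest located minimum, right-hand side less left-hand side; the reaction energies compared are electronic ones, from the single level B3LYP-D3(BJ)/def2-SVP; which member has the lower, that is the more negative, reaction energy is said only for differences above 1.0 kcal/mol; structures are not part of the comparison: reactants and products are the gas-phase ones in both media.

The reaction energies in the gas phase are -30.4 kcal/mol (the 4-methoxyphenyl member) and -32.8 kcal/mol (the 3-fluorophenyl member); the difference comes to 2.4 kcal/mol, and the lower value belongs to the 3-fluorophenyl member.

For the reaction energy in a conductor-like polarizable continuum model of toluene the calculation returns -27.2 kcal/mol for the 4-methoxyphenyl member and -29.5 kcal/mol for the 3-fluorophenyl member: the 3-fluorophenyl member is lower in reaction energy by 2.3 kcal/mol.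

Subtracting the 4-methoxyphenyl member's reaction energy from the 3-fluorophenyl member's gives the energy of a formal exchange: the 3-fluorophenyl member's reaction forwards, the 4-methoxyphenyl member's backwards.

As the medium changes, the 4-methoxyphenyl member's reaction energy shifts by +3.2 kcal/mol, the 3-fluorophenyl member's by +3.3 kcal/mol; the difference was -2.4 kcal/mol and becomes -2.3 kcal/mol: a change of 0.1 kcal/mol.

For this class the count runs over 115 pairs, which draw on 80 reactions: this change of medium shifts a reaction energy by 3.0 kcal/mol and the difference within a pair by 0.4 kcal/mol, median sizes; in eight pairs out of ten the difference changes by at most 0.6 kcal/mol; a lower member can be named in the gas phase in 79 pairs: in the conductor-like model of toluene the same member is lower in 72, the other in none, and the call is too close in 7; this pair was itself counted.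

For a pair of the class that was not counted, take the difference in the conductor-like model of toluene to be its value in the gas phase: within 0.6 kcal/mol of that value eight times out of ten; in 72 of the 79 ranked pairs the lower member stays the same; single reaction energies are shifted at least twice as much, 3.0 kcal/mol against 0.4 kcal/mol in the median; what is measured is the change of medium, not the error of the continuum model.

In this pair the difference changes by 0.1 kcal/mol, within the rule's 0.6 kcal/mol; and the 3-fluorophenyl member keeps the lower reaction energy from the gas phase to the conductor-like model of toluene.

How often such an estimate holds was counted on some computed cases of the class; for further cases it may hold less often.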